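`C[B:6](C)[C@@H:4]1[CH:9]=[CH:2][CH:1]=[C:3]1c1ccco1`

One bond has to be made, B6-C3, and one has to be broken, B6-C4, in `C[B:6](C)[C@@H:4]1[CH:9]=[CH:2][CH:1]=[C:3]1c1ccco1>>C[B:6](C)[C@:3]1(c2ccco2)[CH:4]=[CH:9][CH:2]=[CH:1]1`. The step drawn here, read from left to right, is a [1,5]-sigmatropic shift of a boryl group around a cyclopentadiene ring. Nothing joins the molecule and nothing leaves it, so reactant and product are isomers built from the same atoms. The reactant is a cyclopentadiene, a five-membered carbon ring with two substituents on neighbouring ring carbons. C4 is the one saturated ring carbon. It carries a hydrogen and the boron atom B6, and its ring neighbours are C3 and C9. B6 has three bonds as drawn, one to C4 and one to each of two methyl groups, and both methyl groups stay on boron through the step. C3 has a double bond to C1 and carries a furan ring, joined through the furan carbon next to the oxygen. C1, C2 and C9 each carry one hydrogen, and none of the hydrogens changes place. The ring double bonds of the reactant are C3-C1 and C2-C9, with C1-C2 a single bond between them. The boron walks from C4 to its ring neighbour C3, and the ring bonds change with it. C3-C1 drops to a single bond. C2-C9 drops to a single bond. C4-C9 rises to a double bond. C1-C2 rises to a double bond. The saturated ring carbon of the product is C3, which now bears both B6 and the furan ring, and C4 keeps its hydrogen as a member of the new double bond. Counted from the reactant at its lowest located minimum: electronic energies, gas phase, geometries from B3LYP-D3(BJ)/def2-SVP throughout. From B3LYP/def2-SVP to B3LYP-D3(BJ)/def2-SVP this step's barrier goes from 12.6 kcal/mol to 11.6 kcal/mol: by -1.0 kcal/mol. For that change the class's median is +0.1 kcal/mol over 38 steps computed alike; eight of ten lie between -0.9 kcal/mol and +0.8 kcal/mol; this step lies under the lower end of that span. Between B3LYP/def2-SVP and B3LYP-D3(BJ)/def2-SVP the class's median move is small, +0.1 kcal/mol: on a next step of this class computed alike it is the allowance that counts: 1.0 kcal/mol around the barrier at B3LYP/def2-SVP with the median added, as in eight of ten or more of these steps. For this step the sum is 12.7 kcal/mol and the barrier at B3LYP-D3(BJ)/def2-SVP 11.6 kcal/mol: 1.1 kcal/mol apart, outside the allowance; without the median added the miss is 1.0 kcal/mol; this step is itself among the 38 steps counted.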